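The bonds to make and break are named by the labels in `C/[N:2]=[CH:1]/[O:6][C:9](=O)c1ccc(C(F)(F)F)cc1>>C[N:2]([CH:1]=[O:6])[C:9](=O)c1ccc(C(F)(F)F)cc1`: N2-C9 forms and O6-C9 breaks. The step drawn here, read from left to right, is a Mumm rearrangement.

Reading the left-hand molecule from its methyl end, I find a methyl group on N2, a double bond from N2 to C1, a single hydrogen on C1, and a single bond from C1 to O6. O6 carries the acyl group, with C9 as its carbonyl carbon. C9 holds a doubly bonded oxygen of its own and a benzene ring, and that six-membered ring has a trifluoromethyl group para to C9. As drawn, the methyl group and O6 stand trans across the C1-N2 double bond. N2 has no bond to C9 in this molecule; N2, C1, O6 and C9 make a chain of four atoms, and the new bond joins the two ends of that chain.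

The right-hand molecule is an imide. N2 now bears three carbons: the methyl carbon, C1 and C9. C1-O6 rises to a double bond and C1-N2 drops to a single bond, which makes C1 a formyl carbon. O6 is bonded to C1 alone, as the formyl oxygen. Two carbonyl groups now share N2, and neither molecule carries a formal charge.

A solvent model enters by single points alone, on the geometries optimised in the gas phase; each barrier stands above the reactant at its lowest located minimum; all barriers rest on electronic energies from B3LYP-D3(BJ)/def2-SVP. In a conductor-like polarizable continuum model of acetonitrile this step's barrier is 21.6 kcal/mol; in the SMD (solvation model based on density) continuum model of acetonitrile it is 21.1 kcal/mol; the shift with the change of model is -0.5 kcal/mol. Across the 155 steps counted in this class, this change of model moves the barrier by -0.5 kcal/mol in the median; -0.8 kcal/mol to -0.3 kcal/mol covers eight of ten steps; this step belongs to those counted and lies within that span. For a further step that belongs to this class, the barrier in the conductor-like model of acetonitrile less 0.5 kcal/mol serves as the estimate of the one in the SMD model of acetonitrile, the margin being 0.3 kcal/mol, the span's greatest distance from the median; the margin tells how well the one model's barrier can stand in for the other's, nothing on either model's accuracy; with 0.3 kcal/mol of margin on 0.5 kcal/mol, eight cases of ten share the sign of the shift, while its size runs from -0.8 kcal/mol to -0.3 kcal/mol. For the step at hand, 21.6 kcal/mol less 0.5 kcal/mol gives 21.1 kcal/mol, the very value computed in the SMD model of acetonitrile, to the tenth; had nothing been taken off, 0.5 kcal/mol would lie between the two.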